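`C[C:3](C)=[CH2:1].O=[CH:5][NH:8]O`

Four atoms make up the ring in which the bonds change at the saddle point: C1, C3, N8 and C5. What has to be known about them before any energy is asked for? The alkene `[CH2:1]=[C:3](C)C` carries its methylene end at C1 and two methyl groups at C3. The partner `O=[CH:5][NH:8]O` holds a formyl carbon, C5, joined to N8, and N8 bears a hydroxyl group. In the product `C[C:3](C)([CH2:1][CH:5]=O)[NH:8]O` the formyl carbon sits on C1 and the nitrogen on C3. Read off the drawings, C1-C5 forms, C3-N8 forms, N8-C5 breaks, and C3-C1 drops to a single bond. The whole change is `C[C:3](C)=[CH2:1].O=[CH:5][NH:8]O>>C[C:3](C)([CH2:1][CH:5]=O)[NH:8]O`.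

How high does the saddle point lie, and counted from where? A convention is needed here: what follows is electronic energy at B3LYP-D3(BJ)/def2-SVP in the gas phase wherever nothing else is named, with each barrier counted from the separated molecules. On its own geometries the calculation gives a barrier of 36.8 kcal/mol in electronic energy above the separated molecules at B3LYP-D3(BJ)/def2-SVP in the gas phase.

A sceptic asks next what that number is worth once the functional and the basis set are exchanged while the structures stay as they were optimised. How much does the barrier move, and in which direction?

Take the Minnesota functional as the opening case. The single points give a barrier of 42.6 kcal/mol in electronic energy above the separated molecules at M06-2X/def2-TZVP//B3LYP-D3(BJ)/def2-SVP in the gas phase. Set against the geometry's own level, going from B3LYP-D3(BJ)/def2-SVP to M06-2X/def2-TZVP//B3LYP-D3(BJ)/def2-SVP, in electronic energy in the gas phase, raises the barrier, counted from the separated molecules, by 5.8 kcal/mol.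

Then the range-separated functional, with the same triple-zeta basis. Here the calculation gives a barrier of 41.3 kcal/mol in electronic energy above the separated molecules at ωB97M-V/def2-TZVP//B3LYP-D3(BJ)/def2-SVP in the gas phase. As for the shift, going from B3LYP-D3(BJ)/def2-SVP to ωB97M-V/def2-TZVP//B3LYP-D3(BJ)/def2-SVP, in electronic energy in the gas phase, raises the barrier, counted from the separated molecules, by 4.4 kcal/mol.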